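`C1CC1[C:6](=[CH2:5])[CH2:2][S:9][C:8]#[N:7]>>C1CC1[C:6]([CH2:5][N:7]=[C:8]=[S:9])=[CH2:2]`

`O=C[C:6](=[CH2:5])[CH2:2][S:9][C:8]#[N:7]>>O=C[C:6]([CH2:5][N:7]=[C:8]=[S:9])=[CH2:2]`

Taken from left to right as drawn, the one reaction is a [3,3]-sigmatropic rearrangement of an allylic cyanate or thiocyanate to an isocyanate or isothiocyanate and so is the other.

Common to both members: the reacting skeleton and its labels. Left-hand side, cyclopropyl member and formyl member alike: a thiocyanate, with C2 a methylene carrying S9, S9 bonded to C8, C8 triple-bonded to N7, and C6 joined to C2 and double-bonded to the methylene end C5. Right-hand side: an isothiocyanate on C5, the chain N7, C8, S9 with two double bonds, and C2 now the methylene end. New on the right: the bond N7-C5, the double bond C2-C6 and the double bond C8-S9. Gone: S9-C2. C6-C5 drops to a single bond, and N7-C8 is a double bond where the left has a triple one. The one change between members is the group on C6: a cyclopropyl ring in the cyclopropyl member, a formyl group in the formyl member. It sits on C6 on both sides, and C6 is itself an atom whose bonds change, bonded directly to C2 and C5.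

Lower means further towards the negative; at 1.0 kcal/mol or less apart, two reaction energies are too close to call; neither kind of energy has structures of its own: structures and harmonic frequencies are those of B3LYP-D3(BJ)/def2-SVP; the level B3LYP-D3(BJ)/def2-SVP and the gas phase are common to the four reaction energies; right-hand side less left-hand side, taken between the reactant and the product, each at its lowest located minimum: that is either member's reaction energy; the conditions behind a free energy are an ideal gas at 1 atm for each molecule, and 298.15 K.

In electronic energy the cyclopropyl member shows a reaction energy of -12.0 kcal/mol, the formyl member one of -10.1 kcal/mol; the two differ by 1.9 kcal/mol, with the cyclopropyl member the lower.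

The cyclopropyl member's reaction energy in free energy amounts to -11.4 kcal/mol, the formyl member's to -9.8 kcal/mol; the difference comes to 1.6 kcal/mol, and the lower value belongs to the cyclopropyl member.

The difference, the formyl member's reaction energy less the cyclopropyl member's, is what a formal exchange would cost or give: the formyl member's reaction forwards together with the cyclopropyl member's backwards.

As the kind of energy changes, the cyclopropyl member's reaction energy shifts by +0.6 kcal/mol, the formyl member's by +0.3 kcal/mol; the difference reads +1.9 kcal/mol in electronic energy and +1.6 kcal/mol in free energy and so changes by 0.3 kcal/mol.

The count for this class covers 205 pairs built from 147 reactions: 0.7 kcal/mol is the median size of a difference's change, 0.6 kcal/mol that of a reaction energy's shift; in eight pairs out of ten the change is 1.3 kcal/mol or less; a lower member is named in electronic energy in 151 pairs; in free energy that member stays lower in 121, gives way in none, and the call is too close in 30; this pair was itself counted.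

For a pair of the class that was not counted, the difference in free energy can be put equal to the one in electronic energy, a rule that is off by 1.3 kcal/mol or less eight times out of ten; the lower member stays the lower in 121 of 151 pairs that can be ranked; single reaction energies are shifted no more than differences in this class: 0.6 kcal/mol against 0.7 kcal/mol in the median; whether the harmonic treatment is right in itself, these counts do not say.

Carried over unchanged, this pair's difference would be off by 0.3 kcal/mol, within the 1.3 kcal/mol allowed; the cyclopropyl member stays the lower member, in electronic energy and in free energy.

How often such an estimate holds was counted on some computed cases of the class; for further cases it may hold less often.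

With the geometries unchanged, a better level, ωB97M-V/def2-TZVP, gives electronic reaction energies of -4.1 kcal/mol for the cyclopropyl member and -1.9 kcal/mol for the formyl member.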